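The methoxy member: `[N-:6]=[N+:4]=[O:7].CO[C:1]1=[CH:9]CCCC1>>CO[C@:1]12CCCC[C@H:9]1[O:7][N:4]=[N:6]2`. The acetyl member: `[N-:6]=[N+:4]=[O:7].CC(=O)[C:1]1=[CH:9]CCCC1>>CC(=O)[C@:1]12CCCC[C@H:9]1[O:7][N:4]=[N:6]2`. Taken from left to right as drawn, the one reaction is a 1,3-dipolar cycloaddition of nitrous oxide to an alkene and so is the other.

In the methoxy member and the acetyl member alike, the left-hand side holds nitrous oxide, a chain of N6, N4 and O7, and a cyclohexene with its ring double bond between C1 and C9. The right-hand side of each is one bicyclic molecule: the six-membered carbon ring of the cyclohexene, now fused along C9-C1 to a ring of five atoms, C1, C9, O7, N4 and N6. Two bonds are new on that side: O7-C9 forms at one alkene carbon, and N6-C1 forms at the other. C9-C1 drops to a single bond, and O7-N4 drops to a single bond as well. The formal charges drawn on N4 and N6 on the left are gone on the right. The members differ in one group, and it stands on C1. In the methoxy member C1 carries a methoxy group, bonded through its oxygen; in the acetyl member C1 carries an acetyl group, bonded through its carbonyl carbon. On the left-hand side that group sits directly on an alkene carbon, with C9 next door. On the right-hand side it sits on the same atom, now a ring-fusion carbon that holds the new bond to N6, and next to C9, which holds the new bond to O7.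

The four numbers rest on the structures optimised at B3LYP-D3(BJ)/def2-SVP; lower means further towards the negative; at 1.0 kcal/mol or less apart, two reaction energies are too close to call; for both members the reaction energy is taken between the separate, relaxed molecules of the two sides, right-hand side less left-hand side; gas phase and electronic energy are common to the four reaction energies. The methoxy member has a reaction energy of 1.2 kcal/mol at B3LYP/def2-SVP, the acetyl member one of 2.6 kcal/mol: the methoxy member is lower in reaction energy by 1.4 kcal/mol. At B3LYP-D3(BJ)/def2-SVP the methoxy member shows a reaction energy of -4.8 kcal/mol, the acetyl member one of -3.9 kcal/mol; the two differ by 0.9 kcal/mol: too close to call. The difference, the acetyl member's reaction energy less the methoxy member's, is what a formal exchange would cost or give: the acetyl member's reaction forwards together with the methoxy member's backwards. As the level changes, the methoxy member's reaction energy shifts by -6.0 kcal/mol, the acetyl member's by -6.5 kcal/mol; the difference was +1.4 kcal/mol and becomes +0.9 kcal/mol: a change of 0.5 kcal/mol. For this class the count runs over 107 pairs, which draw on 124 reactions: one reaction energy shifts by 5.0 kcal/mol and a pair's difference by 0.5 kcal/mol (median sizes); in eight pairs out of ten the difference changes by 0.8 kcal/mol at most; 79 pairs can be ranked at B3LYP/def2-SVP, and at B3LYP-D3(BJ)/def2-SVP the ranking is unchanged in 71, reversed in none and lost, as too close, in 8; this pair was itself counted. For a pair of the class that was not counted, the difference at B3LYP/def2-SVP is kept as the estimate at B3LYP-D3(BJ)/def2-SVP, with 0.8 kcal/mol either way covering eight cases out of ten; of the 79 ranked pairs the ranking survives in 71; the 0.5 kcal/mol of a difference compares with 5.0 kcal/mol for a reaction energy on its own: at least double; the counts compare one setting with the other and give no verdict on either level. Carried over unchanged, this pair's difference would be off by 0.5 kcal/mol, within the 0.8 kcal/mol allowed; at B3LYP/def2-SVP the lower reaction energy belongs to the methoxy member; at B3LYP-D3(BJ)/def2-SVP the call is too close.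

How often such an estimate holds was counted on some computed cases of the class; for further cases it may hold less often.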